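A: The step as drawn is `CC(C)(c1ccc([N+](=O)[O-])cc1)[CH:8]=[O+:6][BH3-:1]>>CC(C)(c1ccc([N+](=O)[O-])cc1)[CH2:8][O:6][BH2:1]`. On the left, B1 carries H1 and two further hydrogens and is bonded to O6. O6 is double-bonded to C8, with a formal positive charge on O6 and a formal negative charge on B1. C8 carries one hydrogen and a quaternary carbon, which bears two methyl groups and a phenyl ring with a nitro group para to that carbon.

B: And on the right?

A: The B1-H1 bond breaks, H1-C8 forms, C8-O6 drops to a single bond, and the formal charges are gone.

A: The step drawn here, read from left to right, is a hydride shift from boron to carbon in the Lewis adduct of a borane and a carbonyl compound.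

B: What does the barrier come to? Does one number serve for every kind of energy, and from where is it counted?

A: Energies are given in electronic energy at ωB97M-V/def2-TZVP//B3LYP-D3(BJ)/def2-SVP in the gas phase, unless something else is named, and a barrier is counted from the reactant at its lowest located minimum. For this step the calculation gives a barrier of 13.2 kcal/mol in electronic energy above the reactant at its lowest located minimum at ωB97M-V/def2-TZVP//B3LYP-D3(BJ)/def2-SVP in the gas phase.

B: That is the bare electronic energy. What comes next, with zero-point energy?

A: Adding that term, the calculation has a barrier of 12.3 kcal/mol in electronic energy with zero-point energy above the reactant at its lowest located minimum at ωB97M-V/def2-TZVP//B3LYP-D3(BJ)/def2-SVP in the gas phase.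

B: And enthalpy?

A: The enthalpy of activation is the difference in enthalpy between the transition state and the reactant. For this saddle point we get a barrier of 12.0 kcal/mol in enthalpy above the reactant at its lowest located minimum at ωB97M-V/def2-TZVP//B3LYP-D3(BJ)/def2-SVP in the gas phase. Going from electronic energy to enthalpy at B3LYP-D3(BJ)/def2-SVP in the gas phase lowers the barrier, counted from the reactant at its lowest located minimum, by 1.2 kcal/mol.

B: What does the harmonic treatment yield?

A: That treatment yields a barrier of 12.8 kcal/mol in free energy (harmonic, 1 atm) above the reactant at its lowest located minimum at ωB97M-V/def2-TZVP//B3LYP-D3(BJ)/def2-SVP in the gas phase. With the other standard state, the figure is a barrier of 12.8 kcal/mol in free energy (harmonic, 1 M) above the reactant at its lowest located minimum at ωB97M-V/def2-TZVP//B3LYP-D3(BJ)/def2-SVP in the gas phase.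

B: And the low modes?

A: Their treatment gives a barrier of 12.7 kcal/mol in free energy (low modes after Grimme, 1 atm) above the reactant at its lowest located minimum at ωB97M-V/def2-TZVP//B3LYP-D3(BJ)/def2-SVP in the gas phase. Its partner at the other standard state is a barrier of 12.7 kcal/mol in free energy (low modes after Grimme, 1 M) above the reactant at its lowest located minimum at ωB97M-V/def2-TZVP//B3LYP-D3(BJ)/def2-SVP in the gas phase.

B: The step has one species on each side. Does the minimum at the reactant end of the path count as a zero of its own?

A: It does, and there the count stands at a barrier of 13.2 kcal/mol in electronic energy above the minimum at the reactant end of the path at ωB97M-V/def2-TZVP//B3LYP-D3(BJ)/def2-SVP in the gas phase.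

B: Where does the step lead?

A: The step shows a reaction energy in electronic energy between the minima at the two ends of the path at B3LYP-D3(BJ)/def2-SVP in the gas phase that comes to -38.0 kcal/mol. The step has a reaction energy in electronic energy between the minima at the two ends of the path at ωB97M-V/def2-TZVP//B3LYP-D3(BJ)/def2-SVP in the gas phase that comes to -38.5 kcal/mol.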